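Notes to self on the ring closure `CC(=O)[C:2]#[N+:1][O-:5].C[C:6]([N+](=O)[O-])=[CH2:4]>>CC(=O)[C:2]1=[N:1][O:5][CH2:4][C@:6]1(C)[N+](=O)[O-]`. What the forecaster could see: the drawn structures of both reactants and of the product, the list of bonds that change, and the level and medium asked about. What it could not see: any computed energy, length or bond order.

First the bookkeeping: partner A is `CC(=O)[C:2]#[N+:1][O-:5]`, which bears N1, C2 and O5, and partner B is `[CH2:4]=[C:6](C)[N+](=O)[O-]`, which bears C4 and C6. Read off the drawing, C2-C6 forms and O5-C4 forms, and that closes a ring of five atoms in the product. C2 carries an acetyl group. C6 carries a methyl group and a nitro group, while C4 is a methylene end.

Now the forecast. The forecaster reasoned that both molecules are electron-poor, given the acetyl group on one and the nitro group on the other. It reasoned that the frontier orbitals would therefore pair poorly in either direction, so the barrier should lie above that of an addition to a simple alkene. The forecaster argued that joining the dipole carbon to the substituted alkene carbon would cost extra, and that the other orientation should be the easier one. It expected a further entropic price for bringing two molecules together, and from all this it guessed its barrier. On geometry, the forecaster thought the carbon-carbon bond would normally run ahead of the carbon-oxygen bond in additions of this kind. It expected the substituents on the alkene carbon to push that contact outward, and it expected the nitro group to make the methylene end receptive to oxygen. The two distances should thus come out close, with the carbon-carbon one guessed as slightly the longer. The forecaster judged that the forming bonds would still be long and the reaction moderately exergonic, so it guessed a central transition state.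

On to the calculation, geometry first. Regarding the course of the path, the path runs in one stage. The reacting atoms form a ring of five atoms at the saddle point. The optimised saddle point has C2-C6 at 2.23 Å at the transition state. The forecast of 2.30 Å for C2-C6 was 0.07 Å too long, which counts as a hit. The other contact appears as O5-C4 at 2.26 Å. For this oxygen contact, the forecast of 2.20 Å for O5-C4 was 0.06 Å too short, which counts as a hit.

How far have the bonds come? A convention before that: by bond order is meant the Wiberg bond order in the IAO basis, by charge the IAO charge, at B3LYP-D3(BJ)/def2-SVP. By this count C2-C6 has covered 29% of the way to its product bond order at the transition state, and O5-C4 has covered 27% of the way to its product bond order. The same analysis reports a synchronicity of 0.96 at the transition state. Where the saddle point lies along the path is the next question: the blind forecast that the transition state would be central does not hold: the saddle point is early.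

What does it cost to get there? The convention for energies: the level is M06-2X/def2-TZVP//B3LYP-D3(BJ)/def2-SVP in the gas phase and the energies are given in free energy (low modes after Grimme, 1 M), unless something else is named; a barrier is counted from the separated molecules. Splitting the climb into its parts, the electronic distortion energy of partner A at B3LYP-D3(BJ)/def2-SVP in the gas phase, 18.6 kcal/mol, is larger than that of partner B, 6.5 kcal/mol. Set against these stands an electronic interaction energy of -17.4 kcal/mol between the two distorted partners at the transition state at B3LYP-D3(BJ)/def2-SVP in the gas phase. On the orbital side, the gap from the HOMO of partner A to the LUMO of partner B at B3LYP-D3(BJ)/def2-SVP, 5.1 eV, is smaller than the gap from the HOMO of partner B to the LUMO of partner A at B3LYP-D3(BJ)/def2-SVP, 5.8 eV. The product side is reached with a -30.4 kcal/mol reaction energy in free energy (low modes after Grimme, 1 M) between the separate, relaxed molecules of the two sides at M06-2X/def2-TZVP//B3LYP-D3(BJ)/def2-SVP in the gas phase. Another treatment of the climb yields a 20.3 kcal/mol barrier in free energy (low modes after Grimme, 1 M) above the separated molecules at B3LYP-D3(BJ)/def2-SVP in the gas phase. At the reference level the computation arrives at a 28.0 kcal/mol barrier in free energy (low modes after Grimme, 1 M) above the separated molecules at M06-2X/def2-TZVP//B3LYP-D3(BJ)/def2-SVP in the gas phase. The blind forecast of 24.0 kcal/mol for the barrier in free energy (low modes after Grimme, 1 M) above the separated molecules at M06-2X/def2-TZVP//B3LYP-D3(BJ)/def2-SVP in the gas phase was 4.0 kcal/mol too low.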